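`CC(C)(C)[C:7]#[N+:6][CH-:9][C:2](C)=[O:5]`

I read this drawing the way I read any substrate, group by group. C7 carries a tert-butyl group and is triple-bonded to N6, which holds the formal positive charge. N6 is joined to C9, a carbon with one hydrogen and the formal negative charge. C9 is joined to C2, which bears a methyl group and the carbonyl oxygen O5. The change is written as `CC(C)(C)[C:7]#[N+:6][CH-:9][C:2](C)=[O:5]>>CC(C)(C)[c:7]1[o:5][c:2](C)[cH:9][n:6]1`. As drawn, from left to right, this step is a ring closure of a C-acyl nitrile ylide to an oxazole. The one new bond is C7-O5, so O5 at one end of the chain reaches across to C7 at the other. The product as drawn has a five-membered ring.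

How high is the barrier to that ring closure? And when somebody quotes "the barrier" for this one saddle point, which number do they mean?

Unless something else is named, an energy here is an electronic energy at ωB97M-V/def2-TZVP on geometries from B3LYP-D3(BJ)/def2-SVP in the gas phase, and a barrier is counted from the reactant at its lowest located minimum. Closing the ring costs a barrier of 0.3 kcal/mol in electronic energy above the reactant at its lowest located minimum at ωB97M-V/def2-TZVP//B3LYP-D3(BJ)/def2-SVP in the gas phase. That is the bare figure, and a working chemist also wants to see the other kinds of energy, one at a time.

Zero-point energy comes next, and with it the calculation has a barrier of 0.2 kcal/mol in electronic energy with zero-point energy above the reactant at its lowest located minimum at ωB97M-V/def2-TZVP//B3LYP-D3(BJ)/def2-SVP in the gas phase. The enthalpy of activation is the heat content of the saddle point minus that of the starting material, with vibrational energy included in both. For this ring closure the enthalpy count comes to a barrier of -0.3 kcal/mol in enthalpy above the reactant at its lowest located minimum at ωB97M-V/def2-TZVP//B3LYP-D3(BJ)/def2-SVP in the gas phase.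

Free energy brings two treatments of the low modes. The harmonic one gives a barrier of 1.3 kcal/mol in free energy (harmonic, 1 atm) above the reactant at its lowest located minimum at ωB97M-V/def2-TZVP//B3LYP-D3(BJ)/def2-SVP in the gas phase. The treatment after Grimme gives a barrier of 0.9 kcal/mol in free energy (low modes after Grimme, 1 atm) above the reactant at its lowest located minimum at ωB97M-V/def2-TZVP//B3LYP-D3(BJ)/def2-SVP in the gas phase. Then comes the choice of standard state. The harmonic treatment now gives a barrier of 1.3 kcal/mol in free energy (harmonic, 1 M) above the reactant at its lowest located minimum at ωB97M-V/def2-TZVP//B3LYP-D3(BJ)/def2-SVP in the gas phase, and the Grimme treatment gives a barrier of 0.9 kcal/mol in free energy (low modes after Grimme, 1 M) above the reactant at its lowest located minimum at ωB97M-V/def2-TZVP//B3LYP-D3(BJ)/def2-SVP in the gas phase. Going from electronic energy to free energy (low modes after Grimme, 1 M) at B3LYP-D3(BJ)/def2-SVP in the gas phase moves the barrier, counted from the reactant at its lowest located minimum, by 0.6 kcal/mol, which counts as about the same.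

Where does the count begin? This ring closure starts from one molecule. The zero used up to here is the reactant at its lowest located minimum. The minimum at the reactant end of the path is a starting point of its own, and counted from it the calculation has a barrier of 0.3 kcal/mol in electronic energy above the minimum at the reactant end of the path at ωB97M-V/def2-TZVP//B3LYP-D3(BJ)/def2-SVP in the gas phase.

Where does the step lead? The closure has a reaction energy in electronic energy between the minima at the two ends of the path at B3LYP-D3(BJ)/def2-SVP in the gas phase that comes to -40.0 kcal/mol. The step shows a reaction energy in electronic energy between the minima at the two ends of the path at ωB97M-V/def2-TZVP//B3LYP-D3(BJ)/def2-SVP in the gas phase that comes to -48.0 kcal/mol.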